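Start with what the drawing shows: `C1CC1[S-:9].COc1ccc([S:2][S:6]C)cc1>>COc1ccc([S:2][S:9]C2CC2)cc1.C[S-:6]`. S9 carries the formal negative charge and is bonded to a carbon of a ring. That ring has three carbon atoms. S2 is bonded to a benzene ring with a methoxy group in the para position, and S6 is bonded to a methyl group. Partner A is `[S-:9]C1CC1`, which bears S9, and partner B is `COc1ccc([S:2][S:6]C)cc1`, which bears S2 and S6. Two bonds change: S9-S2 forms and S2-S6 breaks, and S2 belongs to both. As drawn, from left to right, this step is a thiol-disulfide exchange, in which a thiolate attacks one sulfur of a disulfide and the other sulfur leaves as a thiolate. This calculation treats one thiolate anion and one disulfide in a continuum model of the solvent, with no explicit solvent molecule and with no thiol or added base.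

What has to be known here, and in what order? The drawing names the bonds, yet it gives no distances along the way, no account of where the electrons travel, and no energy. A sceptic starts with the geometry, since it is the nearest thing to the structures. What does the transition state look like? The calculation locates one with a single imaginary frequency of 105i cm-1. How long are the two bonds at that point? The optimised structure has S9-S2 at 2.49 Å and S2-S6 at 2.55 Å at the transition state. The ends of the path provide the reference, with S2-S6 measuring 2.12 Å at the reactant end of the path and S9-S2 measuring 2.12 Å at the product end of the path.

Lengths alone leave open how much bonding remains, and that calls for a definition. Bond orders are Wiberg bond orders in the IAO basis and charges are IAO charges. The saddle point carries an S9-S2 bond order of 0.49 at the transition state and an S2-S6 bond order of 0.44. Counted against the ends of the path, S9-S2 has covered 52% of the way to its product bond order, and S2-S6 has covered 55% of the way to its product bond order. Where between reactant and product does this structure lie? The saddle point is central, and the two forming and breaking bonds have made 53% of their change in bond order on average at the transition state.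

Which partner gives electrons on the way there? Partner A has given up 0.56 e of charge at the transition state, and partner B has taken up 0.56 e of charge at the transition state. Any energy needs its terms stated. Unless something else is named, an energy here is an electronic energy at B3LYP-D3(BJ)/ma-def2-SVP (with p functions on hydrogen) in a conductor-like polarizable continuum model of water and a barrier is counted from the complex of the two partners; the geometries were optimised in that medium too. Which pairing of frontier orbitals lies closer? The gap from the HOMO of partner A to the LUMO of partner B, 3.3 eV, is smaller than the gap from the HOMO of partner B to the LUMO of partner A, 7.0 eV.

Next comes the price of the geometry. What does it cost to bend each partner into shape? Partner A takes 0.4 kcal/mol of electronic energy to distort partner A into its transition-state shape at B3LYP-D3(BJ)/ma-def2-SVP (with p functions on hydrogen) in a conductor-like polarizable continuum model of water. Partner B takes 15.9 kcal/mol of electronic energy to distort partner B into its transition-state shape at B3LYP-D3(BJ)/ma-def2-SVP (with p functions on hydrogen) in a conductor-like polarizable continuum model of water. What do the two bent partners offer each other in return? The calculation finds an electronic interaction energy of -17.7 kcal/mol between the two distorted partners at the transition state at B3LYP-D3(BJ)/ma-def2-SVP (with p functions on hydrogen) in a conductor-like polarizable continuum model of water.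

Two questions remain open, and both concern the energy profile itself. How high is the step? The path passes over a 2.9 kcal/mol barrier at B3LYP-D3(BJ)/ma-def2-SVP (with p functions on hydrogen) in a conductor-like polarizable continuum model of water, in electronic energy, above the complex of the two partners. And where does the step end? Its last number is a 0.6 kcal/mol reaction energy at B3LYP-D3(BJ)/ma-def2-SVP (with p functions on hydrogen) in a conductor-like polarizable continuum model of water, in electronic energy, between the minima at the two ends of the path. For steps of this kind the more reliable ωB97M-V/def2-TZVP puts the barrier about 8 kcal/mol higher than B3LYP-D3(BJ)/ma-def2-SVP does, which would make it about 11 kcal/mol for this step.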